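`CC(C)(C)[N:5]=[N+:3]=[N-:1].C[C:9]#[C:8]Br>>CC(C)(C)[n:5]1[n:3][n:1][c:9](C)[c:8]1Br`

`Fc1ccc([N:5]=[N+:3]=[N-:1])cc1.C[C:9]#[C:8]Br>>C[c:9]1[n:1][n:3][n:5](-c2ccc(F)cc2)[c:8]1Br`

Taken from left to right as drawn, the one reaction is a 1,3-dipolar cycloaddition of an azide to an alkyne and so is the other.

The tert-butyl member and the 4-fluorophenyl member differ in one group, the one on N5. In the tert-butyl member, that group is joined to N5 through its central carbon. In the 4-fluorophenyl member, it is joined through a carbon of a benzene ring, and the fluorine stands para to that carbon, away from the atoms whose bonds change. On the left-hand side of each reaction stand two molecules. One is an azide, its chain N5, N3, N1 drawn with two double bonds, a positive formal charge on N3 and a negative one on N1. The other is an alkyne with bromine on C8 and a methyl group on C9. On the right-hand side stands one molecule, with a five-membered ring of N5, N3, N1, C9 and C8. The bonds N5-C8 and N1-C9 are new there. Gone are the triple bond between C8 and C9, the two double bonds of the chain and both formal charges; these atoms stay joined as ring neighbours. On both sides, the changed group sits directly on N5, an atom whose bonds change.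

Both reaction energies are defined alike: the difference between the separate, relaxed molecules of the two sides, with the left-hand side subtracted; a difference of 1.0 kcal/mol or less is too close to call; above that, the lower reaction energy is the more negative or less positive one; only the kind of energy changes; level and medium stay B3LYP-D3(BJ)/def2-SVP and the gas phase; reactants and products keep the structures optimised at B3LYP-D3(BJ)/def2-SVP, where their harmonic frequencies are computed as well; the conditions behind a free energy are an ideal gas at 1 atm for each molecule, and 298.15 K; both reactions join two molecules into one; the entropy lost with the free motion of two molecules enters only the free energy, with a plus sign.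

The reaction energies in electronic energy are -73.3 kcal/mol (the tert-butyl member) and -71.1 kcal/mol (the 4-fluorophenyl member); the difference comes to 2.2 kcal/mol, and the lower value belongs to the tert-butyl member.

Taken in free energy, the reaction energy is -55.9 kcal/mol in the tert-butyl member's case and -55.0 kcal/mol in the 4-fluorophenyl member's: a difference of 0.9 kcal/mol, too close to call.

Subtracting the tert-butyl member's reaction energy from the 4-fluorophenyl member's gives the energy of a formal exchange: the 4-fluorophenyl member's reaction forwards, the tert-butyl member's backwards.

As the kind of energy changes, the tert-butyl member's reaction energy shifts by +17.4 kcal/mol, the 4-fluorophenyl member's by +16.1 kcal/mol; the difference was +2.2 kcal/mol and becomes +0.9 kcal/mol: a change of 1.3 kcal/mol.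

For this class the count runs over 420 pairs, which draw on 327 reactions: one reaction energy shifts by 18.2 kcal/mol and a pair's difference by 0.4 kcal/mol (median sizes); in eight pairs out of ten the difference changes by 0.8 kcal/mol at most; for the 264 pairs that can be ranked in electronic energy, the ranking in free energy is the same in 225, reversed in none and too close to call in 39; that count includes this pair.

If a further pair from the class is to be judged, carry the difference in electronic energy over unchanged; eight times out of ten the difference in free energy lies within 0.8 kcal/mol of that; in 225 of the 264 ranked pairs the lower member stays the same; for a single reaction energy the median shift is 18.2 kcal/mol, two times the difference's 0.4 kcal/mol or more; whether the harmonic treatment is right in itself, these counts do not say.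

Held against that rule, this pair's difference changes by 1.3 kcal/mol, outside the rule's 0.8 kcal/mol; the ranking that can be given in electronic energy, with the tert-butyl member lower, is too close to call in free energy.

How often such an estimate holds was counted on some computed cases of the class; for further cases it may hold less often.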